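Frontier orbitals first, before any bond gets looked at. Partner A is `O=[C:1]=[C:9](F)F`, which bears C1 and C9, and partner B is `[CH:6]#[C:8]Cc1ccccc1F`, which bears C6 and C8. Partner A has the HOMO of partner A at -6.6 eV at B3LYP-D3(BJ)/def2-SVP and the LUMO of partner A at -2.8 eV at B3LYP-D3(BJ)/def2-SVP. Partner B has the HOMO of partner B at -6.9 eV at B3LYP-D3(BJ)/def2-SVP and the LUMO of partner B at -0.6 eV at B3LYP-D3(BJ)/def2-SVP. Which filled orbital faces which empty one across the pair? Crossing them over, the gap from the HOMO of partner B to the LUMO of partner A at B3LYP-D3(BJ)/def2-SVP, 4.1 eV, is smaller than the gap from the HOMO of partner A to the LUMO of partner B at B3LYP-D3(BJ)/def2-SVP, 5.9 eV.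

Now the drawing: `O=[C:1]=[C:9](F)F.Fc1ccccc1C[C:8]#[CH:6]>>O=[C:1]1[C:9](F)(F)[C:8](Cc2ccccc2F)=[CH:6]1`. The step drawn here, read from left to right, is a [2+2] cycloaddition of a ketene with an alkyne to a cyclobutenone.

Reading the atoms off: C1 carries the oxygen and C9 carries both fluorines. C6 is the alkyne end with the hydrogen. C8 is the inner alkyne carbon, and it bears the methylene link to the benzene ring with its fluorine. The new bonds are C9-C8 and C1-C6. C9-C1 drops to a single bond, and C6-C8, drawn triple, is drawn double in the product. The product has a four-membered ring.

So the open questions: do the two new bonds come up in step, or does one run ahead? Where does the saddle point sit between the two ends? How high is it, and where does the step finish?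

Start with geometry. The saddle point has lengths of 2.77 Å for C9-C8 and 1.94 Å for C1-C6 at the transition state. For scale, the product end of the path has a C9-C8 distance of 1.52 Å at the product end of the path and a C1-C6 distance of 1.49 Å. On sequence, along the path C1-C6 changes before C9-C8.

Next, how far has each bond come? The bond orders are of Wiberg's kind, in the IAO basis and the charges are IAO charges, at B3LYP-D3(BJ)/def2-SVP. The optimised structure has a C9-C8 bond order of 0.08 at the transition state and a C1-C6 bond order of 0.36. C9-C8 has covered 8% of the way to its product bond order, and C1-C6 has covered 35% of the way to its product bond order. The two old multiple bonds stand at a C9-C1 bond order of 1.48 and a C6-C8 bond order of 2.46. The two forming bonds have made 22% of their change in bond order on average, and the transition state is early. The path runs in two stages through a single transition state, with no minimum between them.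

What do the atoms of the bond that is forming carry on the way in? C6 has -0.24 e on C6 at the reactant end of the path and -0.18 e on C6 at the transition state. C1 has 0.33 e on C1 at the reactant end of the path and 0.27 e on C1 at the transition state.

Then the energies. Unless something else is named, an energy here is a free energy (low modes after Grimme, 1 M) at PBE0-D3(BJ)/def2-TZVP on geometries from B3LYP-D3(BJ)/def2-SVP in the gas phase and a barrier is counted from the complex of the two partners. For the height of the pass, the calculation gives a barrier of 5.5 kcal/mol above the complex of the two partners, in free energy (low modes after Grimme, 1 M) at PBE0-D3(BJ)/def2-TZVP//B3LYP-D3(BJ)/def2-SVP in the gas phase. And the end of the step comes with a reaction energy that comes to -70.1 kcal/mol between the minima at the two ends of the path, in free energy (low modes after Grimme, 1 M) at PBE0-D3(BJ)/def2-TZVP//B3LYP-D3(BJ)/def2-SVP in the gas phase.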